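Take the reaction as drawn, `N[C:3](=[CH2:5])[CH:9]=[CH2:6]>>N[C:3]1=[CH:9][CH2:6][CH2:5]1`, and look at what sits on the reacting atoms: an amino group on C3, one hydrogen on C9, and a methylene end at each of C5 and C6. A carbon-carbon bond forms, a carbon-carbon single bond becomes a double bond and two carbon-carbon double bonds become single bonds: this step and the other members of its class, steps that start from one molecule, taken from a public data set and computed anew, share this pattern of bonds. Membership goes by the changing bonds and by which of them share an atom, not by what else the molecule bears; the largest member has 10 non-hydrogen atoms.

What is the reactant, then? It is an open-chain diene of four carbons, with C5 and C6 as its termini and C3 and C9 as its inner pair. Where does the nitrogen stand? It is bonded to C3, an inner carbon, and C3 carries no hydrogen. Which atoms must meet? The two methylene ends do: the new bond C5-C6 forms and closes the chain on itself. C3-C5 drops to a single bond, C9-C6 drops to a single bond, and C3-C9 rises to a double bond. At the saddle point the reacting atoms form a ring of four atoms. And what do you find in the product? It is a cyclobutene, a four-membered carbon ring, with the amino group on a ring carbon of the double bond and with C5 and C6 now two ring methylene groups bonded to each other.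

Counted from the minimum at the reactant end of the path: electronic energies, gas phase, geometries from B3LYP-D3(BJ)/def2-SVP throughout. This step's barrier is 42.0 kcal/mol at B3LYP-D3(BJ)/def2-SVP and 42.7 kcal/mol at ωB97M-V/def2-TZVP: it moves by +0.7 kcal/mol. Eight of ten of the 388 steps of its class computed alike show a move between -0.1 kcal/mol and +2.5 kcal/mol, with a median of +1.2 kcal/mol: this step lies inside that span. A median move of +1.2 kcal/mol is less than the scatter around it: the allowance counts for more than the median; for a next step of this class computed alike, add the class's median to its barrier at B3LYP-D3(BJ)/def2-SVP and allow 1.3 kcal/mol either way for the barrier at ωB97M-V/def2-TZVP: in the class itself that held for eight of ten or more of the steps. 0.7 kcal/mol is this step's miss with nothing added, 0.5 kcal/mol its miss with the median added (42.0 kcal/mol gives 43.2 kcal/mol, against 42.7 kcal/mol at ωB97M-V/def2-TZVP); the second is within the allowance. The 388 steps counted include this step.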